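The bonds that have to be made and broken are read from the labelled atoms of `C/[N+:6]([CH2-:8])=[CH:7]\C#N.N#CC[CH:2]=[CH2:4]>>C[N:6]1[CH2:8][CH2:4][C@@H:2](CC#N)[C@H:7]1C#N`. The step drawn here, read from left to right, is a 1,3-dipolar cycloaddition of an azomethine ylide to an alkene. Two bonds form, C7-C2 and C8-C4. On the left stands the ylide `[CH2-:8]/[N+:6](C)=[CH:7]/C#N`, in which N6 carries a methyl group and a formal positive charge, C8 is a methylene end with a formal negative charge, and C7, joined to N6 by a double bond, bears one hydrogen and a cyano group. Its partner is the alkene `[CH2:4]=[CH:2]CC#N`, with a double bond between C2 and C4: C4 is a methylene end, and C2 bears one hydrogen and a cyanomethyl group. On the right stands one neutral molecule, `C[N:6]1[CH2:8][CH2:4][C@@H:2](CC#N)[C@H:7]1C#N`, with a five-membered ring. Its ring runs from N6 to C8, on to C4 and C2, through C7 and back to N6. The C2-C4 bond drops to a single bond, the carbon-nitrogen double bond of the ylide is single on this side, and no bond is broken outright. The formal charges on N6 and C8 are gone. The cyano group on C7 and the cyanomethyl group on C2 stand on neighbouring ring atoms, and both of these carbons are stereocentres as drawn. The comparison is of electronic energies in the gas phase; reaction energies are differences between the separate, relaxed molecules of the two sides; one set of geometries, optimised at B3LYP-D3(BJ)/def2-SVP, serves both levels. For this step the calculation gives a reaction energy of -61.2 kcal/mol at M06-2X/def2-TZVP and of -65.7 kcal/mol at ωB97M-V/def2-TZVP, a shift of -4.5 kcal/mol. Among the 449 steps counted for this class, the shift has a median of -4.5 kcal/mol, eight of ten from -5.3 kcal/mol to -3.6 kcal/mol; among those counted, this step lies inside that span. With a further step of this class in hand, the class's rule gives its reaction energy at ωB97M-V/def2-TZVP as the one at M06-2X/def2-TZVP less 4.5 kcal/mol; the margin is 0.9 kcal/mol (how far the span above reaches from its median); it is the shift's spread that the margin measures: how near either level comes to the true value is another matter. Worked on this step, -61.2 kcal/mol less 4.5 kcal/mol makes -65.7 kcal/mol: the value at ωB97M-V/def2-TZVP, to the tenth.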